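How high does the chair transition state of this rearrangement stand, and how high the boat?

I start from the structures. The reactant is `CO[C:3](=[CH2:7])[O:6][CH2:5][C:9](C1OCCO1)=[CH2:1]`. I read along its chain. C7 is a methylene end, double-bonded to C3. C3 also carries the methoxy group and O6. O6 is joined to C5, a methylene. C5 is joined to C9. C9 carries the dioxolane ring and a double bond to C1, the second methylene end.

Now I write the change down: `CO[C:3](=[CH2:7])[O:6][CH2:5][C:9](C1OCCO1)=[CH2:1]>>CO[C:3]([CH2:7][CH2:1][C:9](C1OCCO1)=[CH2:5])=[O:6]`. I count the chain from one end to the other: C7, C3, O6, C5, C9, C1. Joining its two ends makes a ring of six reacting atoms. I commit to that ring and list what happens inside it. C7-C1 forms. O6-C5 breaks. C3-O6 rises to a double bond. C5-C9 rises to a double bond. C7-C3 drops to a single bond. C9-C1 drops to a single bond. The methoxy group and the dioxolane ring carry no changing bond.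

The product is `CO[C:3]([CH2:7][CH2:1][C:9](C1OCCO1)=[CH2:5])=[O:6]`. I read it the same way. C3 now holds O6 as a double-bonded oxygen, along with the methoxy group and C7. C7 is joined to C1, C1 to C9, and C9 carries the dioxolane ring and C5 as a methylene end.

So where is the fork? Both paths make and break this one set of bonds and reach this one product. The bonds give the two paths no separate names. The shape of the ring does: chair on one path, boat on the other.

I fix my terms now: by bond order is meant the Wiberg bond order in the IAO basis, by charge the IAO charge, at B3LYP-D3(BJ)/def2-SVP. Three questions stay open. How far has each bond come at each saddle point? How high is each barrier? What goes along with the gap between them?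

I take the chair path. Its optimised saddle point has lengths of 2.43 Å for C7-C1 and 1.83 Å for O6-C5 at the chair transition state. Which of these two bonds has moved on? At the chair transition state, C7-C1 is less advanced than O6-C5.

Now the boat path. Its saddle point has lengths of 2.53 Å for C7-C1 and 1.85 Å for O6-C5 at the boat transition state. I ask the same thing of this pair. At the boat transition state, O6-C5 is further along than C7-C1.

Where do the two saddle points stand along their paths? The transition state is early in both paths.

Now the heights. What follows is electronic energy at ωB97M-V/def2-TZVP on geometries from B3LYP-D3(BJ)/def2-SVP in the gas phase wherever nothing else is named, with each barrier counted from the reactant at its lowest located minimum. Taking the two paths in turn, from the chair path to the boat path the barrier in electronic energy above the reactant at its lowest located minimum at ωB97M-V/def2-TZVP//B3LYP-D3(BJ)/def2-SVP in the gas phase goes up by 4.0 kcal/mol, from 23.9 kcal/mol to 27.9 kcal/mol. With both barriers in hand, the chair path is favoured over the boat path, of the paths computed. A second set of energies stands beside these: the barrier in electronic energy above the reactant at its lowest located minimum at B3LYP-D3(BJ)/def2-SVP in the gas phase on the boat path, 21.9 kcal/mol, is higher than that on the chair path, 18.1 kcal/mol.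

And the energy of the whole step? The reaction energy in electronic energy between the separate, relaxed molecules of the two sides at ωB97M-V/def2-TZVP//B3LYP-D3(BJ)/def2-SVP in the gas phase on the chair path, -37.1 kcal/mol, and that on the boat path, -37.2 kcal/mol, are about the same.

I turn to the two saddle points themselves. What do they share? The two paths are about the same in the O6-C5 distance, the charge on O6, the charge on C5 and the charge on C1, all at the transition state.

That leaves what differs. I look at C7, the atom that takes up the new bond. The calculation has C7 with a charge of -0.36 e at the chair transition state, and beside it C7 with a charge of -0.38 e at the boat transition state. The other place to look is the new bond itself. C7-C1 at the boat transition state, 2.53 Å, is longer than that bond at the chair transition state, 2.43 Å.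

Does the barrier go along with the C7-C1 distance at the transition state?

In this pair the lower barrier in electronic energy above the reactant at its lowest located minimum at ωB97M-V/def2-TZVP//B3LYP-D3(BJ)/def2-SVP in the gas phase goes with the shorter C7-C1 distance at the transition state.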